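`C[S@:6](=[O:7])[C:5](C)(CC1CCC1)[CH3:4]`

H4-O7 has to form, and H4-C4 and C5-S6 have to break, in the reaction `C[S@:6](=[O:7])[C:5](C)(CC1CCC1)[CH3:4]>>C[S:6][OH:7].C[C:5](CC1CCC1)=[CH2:4]`. The step drawn here, read from left to right, is a sulfoxide syn elimination. The reactant is the single molecule `C[S@:6](=[O:7])[C:5](C)([CH3:4])CC1CCC1`. Its sulfur, S6, is drawn as a stereocentre and carries a methyl group, the doubly bonded oxygen O7 and the carbon C5. C5 bears no hydrogen: its four substituents are S6, the methyl carbon C4, a second methyl group and a methylene group that links it to a cyclobutane ring of four carbons. H4 is one of the three hydrogens on C4. The reacting atoms lie along a drawn chain in which C4 is joined to C5, C5 to S6 and S6 to O7, with H4 on C4 at one end and O7 at the other. Two molecules result. In the sulfenic acid `C[S:6][OH:7]`, O7 now bears the former H4 and is singly bonded to S6. In the alkene `[CH2:4]=[C:5](C)CC1CCC1`, C4-C5 rises to a double bond, C4 is now a terminal methylene carbon, and C5 bears the second methyl group and the cyclobutylmethyl group. Both barriers count from the reactant at its lowest located minimum, at B3LYP-D3(BJ)/def2-SVP in the gas phase, with geometries and harmonic frequencies of that level; in this class one molecule passes through the saddle point. Vibrations keep half a quantum each even at absolute zero: the zero-point energy; its change on the way to the saddle point goes into the barrier. This step's correction, -3.7 kcal/mol, is the barrier with zero-point energy, 19.3 kcal/mol, less the electronic barrier, 23.0 kcal/mol. Among 127 steps of this class the correction runs from -4.3 kcal/mol to -3.6 kcal/mol in four cases of five, with -3.9 kcal/mol as its median; the step told here lies inside that range. To estimate a further step of this class, take 3.9 kcal/mol off its electronic barrier and expect to be within 0.4 kcal/mol, as for at least four in five counted steps. 23.0 kcal/mol less 3.9 kcal/mol leaves 19.1 kcal/mol; computed: 19.3 kcal/mol; the gap, 0.2 kcal/mol, lies inside the margin. B3LYP-D3(BJ)/def2-SVP puts this step's electronic barrier too low: on the same geometries ωB97M-V/def2-TZVP gives 34.7 kcal/mol.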